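Begin with what the drawings alone allow. The first molecule, `C=C[C:9]#[N+:6][O-:4]`, carries a vinyl group on C9. C9 is triply bonded to N6, which bears the formal positive charge, and N6 is bonded to O4, which bears the formal negative charge. The other molecule, `CO/[CH:2]=[CH:8]/[N+](=O)[O-]`, is an alkene. Its C2 holds a methoxy group, and its C8 holds a nitro group. The product `C=C[C:9]1=[N:6][O:4][C@@H:2](OC)[C@@H:8]1[N+](=O)[O-]` is a ring of five atoms in which the vinyl group still sits on C9, the methoxy group on C2 and the nitro group on C8.

Which bonds must change to get there? C9-C8 forms, and O4-C2 forms. C9-N6 drops to a double bond, and C8-C2 drops to a single bond. At the transition state the reacting atoms form a ring of five atoms.

That is all the drawings tell. A sceptic is left with several open questions. How high is the climb? Where on the path does the top lie? How long are the two new bonds at a point on the way up, and what do they look like when the ring is almost closed? Does an intermediate interrupt the journey?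

Two conventions have to be fixed, or the numbers mean nothing. On bonding, the bond orders are of Wiberg's kind, in the IAO basis. On energy, energies are given in electronic energy at B3LYP-D3(BJ)/def2-SVP in the gas phase, unless something else is named, and a barrier is counted from the complex of the two partners.

Does an intermediate interrupt the journey, then? In the calculation, the path runs in one stage.

What do the two gaps look like on the reactant side of the path? The things to look at are the distance from the carbon end of the three-atom unit to the nitro-bearing carbon, and the distance from its oxygen end to the methoxy-bearing carbon. In the computed path, at 26% of the stretch of the path in which the bonds change the electronic energy at B3LYP-D3(BJ)/def2-SVP in the gas phase is 16.2 kcal/mol above the complex of the two partners, with C9-C8 at 2.27 Å (bond order 0.21), O4-C2 at 2.34 Å (0.17).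

Where is the top from here? According to the calculation, the transition state lies at 32% of the stretch of the path in which the bonds change. Is that a position close to the reactants or close to the product? Judged by how far the bond changes have come, the transition state is early.

How high is it? The saddle point stands for a barrier of 16.7 kcal/mol in electronic energy above the complex of the two partners at B3LYP-D3(BJ)/def2-SVP in the gas phase. Does a second functional on the same geometry give another height? That check yields a barrier of 18.8 kcal/mol in electronic energy above the complex of the two partners at ωB97M-V/def2-TZVP//B3LYP-D3(BJ)/def2-SVP in the gas phase.

How do the two new bonds progress beyond the top? For the carbon-carbon bond, C9-C8 reaches half of its change at 44% of the stretch of the path in which the bonds change. For the carbon-oxygen bond, O4-C2 reaches half of its change at 58% of that stretch.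

What remains is the product end, where the same two distances and their bond orders are to be checked against the ring as drawn, along with the energy: at 96% of the stretch of the path in which the bonds change the electronic energy at B3LYP-D3(BJ)/def2-SVP in the gas phase is 23.1 kcal/mol below the complex of the two partners, with C9-C8 at 1.55 Å (bond order 0.95), O4-C2 at 1.61 Å (0.78).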